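At the saddle point of this step, how far has each changing bond come?

The step as drawn: `CO[Si:6]C.Fc1cccc([SiH3:5])c1>>CO[Si@@H:6](C)[SiH2:5]c1cccc(F)c1`.

The step drawn here, read from left to right, is an insertion of a silylene into the Si-H bond of a hydrosilane.

Partner A is `CO[Si:6]C`, which bears Si6, and partner B is `Fc1cccc([SiH3:5])c1`, which bears Si5 and H5.

Start with what the drawing gives. Si6 carries a methoxy group and a methyl group, has two bonds as drawn and holds no hydrogen. Si5 carries three hydrogens, H5 among them, and a benzene ring with fluorine meta to the silicon. Two bonds form, Si6-Si5 and Si6-H5, and one breaks, Si5-H5. In the product Si6 has four bonds: to the methoxy oxygen, the methyl carbon, the former H5 and Si5. Si5 has four bonds on both sides of the arrow, with Si6 in the place of H5. The methoxy group, the methyl group, the ring and the fluorine stand in the product just as they stand in the reactants.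

Three things to settle, then. Do the three bonds change in one stage, or does an intermediate come between? Which silicon is H5 closer to at the saddle point? Which partner gives electrons?

In the calculation, along the path the bonds change in one stage, and the saddle point is central.

Now the geometry. Partner B brings Si5-H5 measuring 1.50 Å at the reactant end of the path. The optimised saddle point has lengths of 2.40 Å for Si6-Si5 and 1.79 Å for Si6-H5 and 1.69 Å for Si5-H5 at the transition state. For the position of H5, Si5-H5 at the transition state, 1.69 Å, is shorter than Si6-H5, 1.79 Å. The finished product has Si6-Si5 measuring 2.36 Å at the product end of the path and Si6-H5 measuring 1.50 Å.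

Next, progress, with a note on terms: the bond orders are of Wiberg's kind, in the IAO basis and the charges are IAO charges, at B3LYP-D3(BJ)/def2-SVP. The saddle point carries a bond order of 0.66 for Si6-Si5 at the transition state, a bond order of 0.48 for Si6-H5 and a bond order of 0.43 for Si5-H5. Measured against both ends, Si6-Si5 has made 71% of its change in bond order, Si6-H5 has made 52% of its change in bond order, and Si5-H5 has made 53% of its change in bond order. So, back to the opening question: Si6-Si5 is further along than Si6-H5 at the transition state, and at the transition state, Si6-Si5 is further along than Si5-H5. The step has a synchronicity of 0.90 at the transition state.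

Which direction of electron flow has the narrower orbital gap? Here the gap from the HOMO of partner B to the LUMO of partner A at B3LYP-D3(BJ)/def2-SVP, 5.4 eV, is larger than the gap from the HOMO of partner A to the LUMO of partner B at B3LYP-D3(BJ)/def2-SVP, 4.9 eV. At the saddle point itself, partner A has given up 0.03 e of charge at the transition state, and partner B has taken up 0.03 e of charge at the transition state. Atom by atom, the calculation has Si6 with a charge of 0.60 e at the reactant end of the path, then Si6 with a charge of 0.64 e at the transition state.

Last, the energy: how high is the climb, and where does the step end? Note that what follows is enthalpy at ωB97M-V/def2-TZVP on geometries from B3LYP-D3(BJ)/def2-SVP in the gas phase, with each barrier counted from the complex of the two partners, wherever nothing else is named. The climb comes out as a 9.7 kcal/mol barrier above the complex of the two partners, in enthalpy at ωB97M-V/def2-TZVP//B3LYP-D3(BJ)/def2-SVP in the gas phase. The step ends with a reaction energy of -33.9 kcal/mol between the minima at the two ends of the path, in enthalpy at ωB97M-V/def2-TZVP//B3LYP-D3(BJ)/def2-SVP in the gas phase.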